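Which bonds change when these two molecules meet, and how high is the barrier of this step?

Look at the groups on the reacting atoms in the drawing, `COC(=O)[c:3]1c(=O)o[cH:6][cH:5][cH:8]1.C[Se][CH:7]=[CH2:2]>>COC(=O)[C@:3]12C(=O)O[C@H:6]([CH:5]=[CH:8]1)[CH2:2][C@@H:7]2[Se]C`. The step drawn here, read from left to right, is a Diels-Alder reaction of a 2-pyrone with an alkene.

In the pyrone, C3 carries the methyl ester group and is also bonded to the lactone carbonyl carbon. C6 carries one hydrogen and is bonded to the ring oxygen. C8 and C5 lie between these two atoms and carry one hydrogen each. As drawn, the ring has its carbon-carbon double bonds at C3-C8 and C5-C6, with a single bond at C8-C5. In the alkene, the double bond is C7-C2. C7 carries one hydrogen and a selenium atom with a methyl group on it, and C2 is a methylene end.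

C3-C7 forms, joining the ring carbon with the ester group to the carbon with selenium. C6-C2 forms, joining the ring carbon on the oxygen to the methylene end. C7-C2 drops to a single bond. C3-C8 and C5-C6 each drop to a single bond, and C8-C5 rises to a double bond.

New in the product is a six-membered carbocycle through C3, C8, C5, C6, C2 and C7, bridged between C3 and C6 by the lactone. C3 now bears four carbon neighbours, and C6 bears hydrogen, oxygen and two carbons.

The two barriers told here count from the separated molecules; in this class two molecules meet at the saddle point; all at B3LYP-D3(BJ)/def2-SVP in the gas phase, the geometries and harmonic frequencies too. A barrier with zero-point energy is the electronic barrier plus the change in the energy that vibrations retain at absolute zero. This step's barrier goes from 12.7 kcal/mol in electronic energy to 14.0 kcal/mol with zero-point energy: by +1.3 kcal/mol. +1.5 kcal/mol is the median correction over 180 of the class's steps, and +1.3 kcal/mol to +1.7 kcal/mol holds four in five of them; the step told here lies at the lower end of that range. The rule to carry over: electronic barrier plus 1.5 kcal/mol gives the barrier with zero-point energy, within 0.2 kcal/mol for at least four in five counted steps. Applied here the rule yields 14.2 kcal/mol, the calculation 14.0 kcal/mol; that leaves 0.2 kcal/mol, which is inside the margin.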